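`C[O:1]/[CH:6]=N\[C:4](N)=[CH:3]\C`

Look at the ring of four reacting atoms at the saddle point: O1, C3, C4 and C6. All the bond changes of this step lie on these four atoms, and you can read them off the two drawn structures.

The reactant is `C[O:1]/[CH:6]=N\[C:4](N)=[CH:3]\C`. What holds the methoxy oxygen there? O1 is bonded to C6, and C6 is joined through a nitrogen atom to C4, which carries the amino group and a double bond to C3. The product is `C[O:1][CH:3](C)[C:4]1(N)N=[CH:6]1`. Now the methoxy oxygen stands on C3, and C4 is bonded directly to C6. Which bonds have to change, then? C6-O1 breaks. C3-O1 forms. C4-C6 forms, so C4, C6 and the nitrogen atom between them make up a small ring in the product. C4-C3 drops to a single bond. The whole step is `C[O:1]/[CH:6]=N\[C:4](N)=[CH:3]\C>>C[O:1][CH:3](C)[C:4]1(N)N=[CH:6]1`.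

The saddle point and the minima on both sides of it were optimised at B3LYP-D3(BJ)/def2-SVP, and the two other levels are single points on those structures. That leaves you with two questions. How high is the climb to this saddle point? And what happens to that number when you exchange the level?

Before any energy you need the convention: barriers are counted from the minimum at the reactant end of the path; unless something else is named they are given in electronic energy, in the gas phase, at B3LYP-D3(BJ)/def2-SVP.

Take the shifts one level after the other, beginning from the geometry's own level. For the next level in line the calculation finds that, in electronic energy in the gas phase, the change from B3LYP-D3(BJ)/def2-SVP to M06-2X/def2-TZVP//B3LYP-D3(BJ)/def2-SVP raises the barrier, counted from the minimum at the reactant end of the path, by 1.1 kcal/mol. And for the remaining one? Here, in electronic energy in the gas phase, the change from B3LYP-D3(BJ)/def2-SVP to ωB97M-V/def2-TZVP//B3LYP-D3(BJ)/def2-SVP lowers the barrier, counted from the minimum at the reactant end of the path, by 1.7 kcal/mol.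

Now the barriers themselves, in the same order of levels: with the saddle point and the minima on both sides kept as optimised at B3LYP-D3(BJ)/def2-SVP, the barrier in electronic energy above the minimum at the reactant end of the path in the gas phase comes to 94.3 kcal/mol at B3LYP-D3(BJ)/def2-SVP, 95.5 kcal/mol at M06-2X/def2-TZVP and 92.6 kcal/mol at ωB97M-V/def2-TZVP.

What about the energy of the product against the reactant? At the geometry's own level the computed result is a reaction energy in electronic energy between the minima at the two ends of the path at B3LYP-D3(BJ)/def2-SVP in the gas phase that comes to 35.1 kcal/mol. The second level yields a reaction energy in electronic energy between the minima at the two ends of the path at M06-2X/def2-TZVP//B3LYP-D3(BJ)/def2-SVP in the gas phase that comes to 29.1 kcal/mol. For the third level you get a reaction energy in electronic energy between the minima at the two ends of the path at ωB97M-V/def2-TZVP//B3LYP-D3(BJ)/def2-SVP in the gas phase that comes to 29.3 kcal/mol.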